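Which bonds change in the step `[CH:9](COc1c(c([nH]c(CN(C)C)[c:6]1)=O)-c1ccccc1)=[CH2:8]>>c1cc(ccc1)-c1c([nH]c(CN(C)C)[c:6]2c1OC[CH:9][CH2:8]2)=O`, and what energy does it take?

C6 is a ring carbon that carries the radical. It stands between the ring carbon bearing the allyloxy oxygen and the ring carbon bearing the dimethylaminomethyl group. The same ring also holds the ring nitrogen, the carbonyl group and the phenyl group. The allyl group hangs on that oxygen: the oxygen carries a methylene group, then comes C9, then the terminal carbon C8, and C8-C9 is drawn as a double bond.

The step is an attack of an aryl radical on an allyl group that makes a six-membered ring.

In the product, C6 is bonded to C8 and C9 carries the radical. C8-C6 forms, C8-C9 becomes a single bond, and no bond breaks as drawn.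

What lengths do C8-C6 and C8-C9 have at the saddle point, and what are they on either side of it? The double bond of the allyl group appears as C8-C9 measuring 1.32 Å in the path's first minimum. The forming bond stands at C8-C6 measuring 2.33 Å in the transition state, next to C8-C9 measuring 1.34 Å in the transition state. The new ring of the product has a C8-C6 separation of 1.51 Å at the path's product end and C8-C9 measuring 1.49 Å in the path's last minimum.

How high is the step, and where does it come out? For the energies, gas-phase electronic energy is meant, measured from the minimum at the start of the path. Both geometries and energies were taken from a neural network potential, OrbMol v2. Here the calculation gives a barrier that comes to 7.2 kcal/mol. For the whole step there is a reaction energy that comes to -38.2 kcal/mol between the path's two minima. One initial conformer stands behind the barrier. The potential was built to copy ωB97M-V in def2-TZVPD.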